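Reading `CS/[CH:1]=[CH:6]/[C:2](C)=[CH2:5].N#C[C:7]#[CH:4]>>CS[C@@H:1]1[CH:6]=[C:2](C)[CH2:5][CH:4]=[C:7]1C#N`, the bonds to be made are C5-C4 and C1-C7, and the bonds that change their order are C2-C6, C5-C2, C6-C1 and C4-C7. As drawn, from left to right, this step is a Diels-Alder reaction with an alkyne as the dienophile.

The diene is `[CH2:5]=[C:2](C)/[CH:6]=[CH:1]/SC`, a chain of four carbons running C1, C6, C2, C5, with double bonds C6-C1 and C5-C2 joined through the single bond C2-C6. Its two ends are the carbons that react. C5 is a methylene end. C1 carries one hydrogen and a methylthio group, bound through sulfur. Of the two inner carbons, C6 carries one hydrogen and C2 a methyl group. As drawn, the sulfur and C2 stand on opposite sides of the double bond C6-C1.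

The dienophile is `[CH:4]#[C:7]C#N`, with the triple bond C4-C7. C4 carries one hydrogen and C7 carries the cyano group.

The pairing as drawn joins the methylene end C5 to the hydrogen-bearing C4, and the sulfur-bearing C1 to the cyano-bearing C7. C5-C4 forms, and C1-C7 forms in the same step. C2-C6 rises to a double bond, C5-C2 drops to a single bond, C6-C1 drops to a single bond, and the triple bond C4-C7 ends as a double bond. At the saddle point the reacting atoms form a ring of six atoms.

New in the product `CS[C@@H:1]1[CH:6]=[C:2](C)[CH2:5][CH:4]=[C:7]1C#N` is a ring of six carbons. C1 now bears the methylthio group and one hydrogen, with one configuration drawn, C7 the cyano group, C2 the methyl group, and C5 two hydrogens.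

Both barriers are electronic energies in the gas phase, counted from the separated molecules, on geometries from B3LYP-D3(BJ)/def2-SVP. 7.2 kcal/mol at B3LYP-D3(BJ)/def2-SVP, 10.3 kcal/mol at B3LYP-D3(BJ)/def2-TZVP: this step's barrier moves by +3.1 kcal/mol between the two. The 78 steps of its class computed alike show +2.5 kcal/mol in the median for that change, eight of ten between +1.6 kcal/mol and +3.1 kcal/mol: this step lies at the upper edge of that span. In eight of ten or more of these steps the class's median, added to the barrier at B3LYP-D3(BJ)/def2-SVP, gave the barrier at B3LYP-D3(BJ)/def2-TZVP to within 0.9 kcal/mol: on a next step of the class computed alike allow for that much. For this step too the sum came within the allowance: 9.7 kcal/mol, 0.6 kcal/mol from its barrier at B3LYP-D3(BJ)/def2-TZVP.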